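How high a price does this ylide pay to move one hydrogen from a methyl group across to the methylene end on nitrogen?

Here is the step as drawn: `C[N+:7](=[CH2:4])[CH-:2]/[CH:5]=[C:8](/C=O)[CH3:3]>>C[N:7]([CH3:4])/[CH:2]=[CH:5]\[C:8](C=O)=[CH2:3]`

As drawn, from left to right, this step is a [1,6] shift of hydrogen from a methyl group, cis to the dipole on the far carbon of the vinyl group, to the methylene end of a vinyl azomethine ylide, giving an N-methyl-1-aminodiene.

Start with the left side. C8 carries the methyl carbon C3, an aldehyde group and a double bond to C5. C5 is joined to C2, which bears the formal minus charge, and C2 sits on N7, which bears the formal plus charge. N7 also holds a methyl group of its own and a double bond to the methylene carbon C4. H3 starts on C3 and ends on C4, so one bond forms, H3-C4, and one breaks, H3-C3. C3 and C4 stand at the two ends of a six-atom chain: C3, C8, C5, C2, N7, C4. Along that chain, C3-C8 rises to a double bond and C5-C2 rises to a double bond. C8-C5 drops to a single bond and N7-C4 drops to a single bond. The right side carries no formal charges, and N7 there bears two methyl groups.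

How long are the two bonds to H3 at the transition state? Has one of them come further than the other? What charge does H3 carry on the way across?

The calculation locates a saddle point with a single imaginary frequency of 1192i cm-1. H3-C4 at the transition state, 1.44 Å, is longer than H3-C3, 1.31 Å. For scale, the optimised end structures have an H3-C3 distance of 1.11 Å at the reactant end of the path and an H3-C4 distance of 1.11 Å at the product end of the path.

For the progress of each bond, the charges are IAO charges and the bond orders are of Wiberg's kind, in the IAO basis, at B3LYP-D3(BJ)/def2-SVP. H3-C4 has made 41% of its change in bond order at the transition state, and H3-C3 has made 42% of its change in bond order. H3-C3 and H3-C4 are about equally far along at the transition state. Where does this point lie between the two ends? This is a central transition state, and the path has a single stage.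

What about the chain between the two carbons? The saddle point shows C3-C8 with a bond order of 1.27 at the transition state and C5-C2 with a bond order of 1.50. Two of its other chain bonds show C8-C5 with a bond order of 1.33 and N7-C4 with a bond order of 1.24.

Now the charge on the travelling atom. H3 has a charge of 0.12 e on H3 at the reactant end of the path, then a charge of 0.13 e on H3 at the transition state. The receiving carbon has a charge of -0.26 e on C4 at the reactant end of the path, then a charge of -0.25 e on C4 at the transition state.

That leaves the price from the opening question. Unless the sentence names something else, read every energy as electronic energy at ωB97M-V/def2-TZVP on geometries from B3LYP-D3(BJ)/def2-SVP in the gas phase and every barrier as measured from the minimum at the reactant end of the path. The step costs an 8.0 kcal/mol barrier above the minimum at the reactant end of the path, in electronic energy at ωB97M-V/def2-TZVP//B3LYP-D3(BJ)/def2-SVP in the gas phase.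

Where does the step end? The path finishes with a reaction energy of -17.2 kcal/mol between the minima at the two ends of the path, in electronic energy at ωB97M-V/def2-TZVP//B3LYP-D3(BJ)/def2-SVP in the gas phase.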